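A: The forecaster could see the structures, the bonds that change, the level and the medium, and it could see no number of the calculation. It started from this drawing: `c1cc([C:4](=[O:5])[CH2:8][SiH3:6])ccn1>>c1cc([C:4]([O:5][SiH3:6])=[CH2:8])ccn1`.
B: What kind of step is that?
A: The step drawn here, read from left to right, is a 1,3-shift of a silyl group from carbon to oxygen.
B: Read the bonds off for me.
A: Si6 starts on C8 and ends on O5. Si6-C8 breaks, Si6-O5 forms, C4-O5 drops to a single bond, and C8-C4 rises to a double bond.
B: What did the forecaster make of that?
A: The forecaster pictured Si6 bound to C8 and O5 at once at the transition state. It thought that silicon would be five-coordinate there. It reasoned that silicon would tolerate this better than carbon, so the barrier should stay short of prohibitive. It expected the tight ring and the loss of the silicon-carbon bond to cost a good deal all the same.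
B: And the geometry?
A: The forecaster expected Si6-C8 to be stretched beyond its normal length and Si6-O5 to be fairly short already. It reasoned that the silicon-oxygen bond would be stronger than the silicon-carbon bond, so the step should release energy and the transition state should not be late. It also argued that both bonds would be partly made in a tight ring, and it concluded that the transition state would be central.
B: Now the calculation. What does the path look like?
A: The path runs in one stage, and the saddle point has a single imaginary frequency of 490i cm-1.
B: How high is it?
A: Unless something else is named, an energy here is a free energy (low modes after Grimme, 1 atm) at PBE0-D3(BJ)/def2-TZVP on geometries from B3LYP-D3(BJ)/def2-SVP in the gas phase and a barrier is counted from the reactant at its lowest located minimum. Over the whole step the calculation has a reaction energy of -6.4 kcal/mol at PBE0-D3(BJ)/def2-TZVP//B3LYP-D3(BJ)/def2-SVP in the gas phase, in free energy (low modes after Grimme, 1 atm), between the reactant and the product, each at its lowest located minimum. For the climb it gives a barrier of 27.5 kcal/mol at PBE0-D3(BJ)/def2-TZVP//B3LYP-D3(BJ)/def2-SVP in the gas phase, in free energy (low modes after Grimme, 1 atm), above the reactant at its lowest located minimum. The blind forecast of 30.0 kcal/mol for the barrier in free energy (low modes after Grimme, 1 atm) above the reactant at its lowest located minimum at PBE0-D3(BJ)/def2-TZVP//B3LYP-D3(BJ)/def2-SVP in the gas phase was 2.5 kcal/mol too high.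
B: What about the lengths of the two bonds to silicon?
A: On the oxygen side the optimised structures give an Si6-O5 distance of 1.69 Å at the product end of the path and an Si6-O5 distance of 1.93 Å at the transition state. The forecast of 1.95 Å for Si6-O5 was 0.02 Å too long, which counts as a hit.
B: And the carbon side?
A: There the calculation has an Si6-C8 distance of 1.90 Å at the reactant end of the path and an Si6-C8 distance of 2.25 Å at the transition state. The forecast of 2.25 Å for Si6-C8 was exactly right, which counts as a hit.
B: What moves in the imaginary mode?
A: Si6-O5 makes up 33% of the stretching of the two forming and breaking bonds in the imaginary mode, and Si6-C8 makes up 67% of the stretching of the two forming and breaking bonds in the imaginary mode.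
B: What do the charges do along the way?
A: Charges are IAO charges and bond orders are Wiberg bond orders in the IAO basis, at B3LYP-D3(BJ)/def2-SVP. The migrating silicon shows a charge of 0.64 e on Si6 at the reactant end of the path and a charge of 0.76 e on Si6 at the transition state. The oxygen carries a charge of -0.40 e on O5 at the reactant end of the path and a charge of -0.50 e on O5 at the transition state. The methylene carbon has a charge of -0.57 e on C8 at the reactant end of the path and a charge of -0.52 e on C8 at the transition state.
B: And how far has each bond come?
A: The bonds to silicon show a bond order of 0.44 for Si6-O5 and a bond order of 0.42 for Si6-C8. The carbon-carbon and carbon-oxygen bonds show a bond order of 1.35 for C8-C4 and a bond order of 1.36 for C4-O5. Si6-O5 has covered 56% of the way to its product bond order, and Si6-C8 has covered 54% of the way to its product bond order. On average the two forming and breaking bonds stand at 55% of their change in bond order.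
B: Which kind of transition state is that?
A: The blind forecast that the transition state would be central holds: this is a central transition state.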